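`C/C(=N\O)[C@@H]1[O:9][CH2:1]1`

Let us start with the bonds. C1-H1a breaks, C1-H1b breaks, and H1a-H1b forms, all in the same step. We write the epoxide on the board as `C/C(=N\O)[C@@H]1[O:9][CH2:1]1`. C1 is the methylene carbon of the three-membered ring, bonded to O9, to the ring carbon that carries the oxime side chain, and to its own two hydrogens. Both hydrogens leave from this one carbon, and they leave as a pair, `[H][H]`. What stays is `C/C(=N\O)[C@@H]1[O+:9]=[C-:1]1`, where C1 has no hydrogen at all. As drawn, C1 takes a formal negative charge, O9 a formal positive one, and C1-O9 rises to a double bond. The oxime chain is drawn the same on both sides of the arrow.

At the saddle point the reacting atoms C1, H1a and H1b form a ring of three atoms. That saddle point, and the minima on both sides of it, come from one optimisation, at B3LYP-D3(BJ)/def2-SVP in the gas phase; every other level we bring in is a single point on those structures.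

Now we put the open questions on the board. How high is the climb for pushing two hydrogens off one carbon? What does that height become when the functional and the basis set are changed? And what is the cost of the whole step, from one end of the path to the other?

Here we need a convention for our energies: unless something else is named, an energy here is an electronic energy at B3LYP-D3(BJ)/def2-SVP in the gas phase, and a barrier is counted from the minimum at the reactant end of the path.

For the climb out of the epoxide, with the saddle point and the minima on both sides kept as optimised at B3LYP-D3(BJ)/def2-SVP, the barrier in electronic energy above the minimum at the reactant end of the path in the gas phase comes to 99.6 kcal/mol at M06-2X/def2-TZVP, 96.4 kcal/mol at ωB97M-V/def2-TZVP and 92.7 kcal/mol at B3LYP-D3(BJ)/def2-SVP.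

Next we turn to the two ends of the path. At the geometry's own level the calculation gives a reaction energy of 70.2 kcal/mol in electronic energy between the minima at the two ends of the path at B3LYP-D3(BJ)/def2-SVP in the gas phase. The next functional on our board gives a reaction energy of 70.1 kcal/mol in electronic energy between the minima at the two ends of the path at M06-2X/def2-TZVP//B3LYP-D3(BJ)/def2-SVP in the gas phase. The remaining one gives a reaction energy of 68.4 kcal/mol in electronic energy between the minima at the two ends of the path at ωB97M-V/def2-TZVP//B3LYP-D3(BJ)/def2-SVP in the gas phase.

That leaves the shifts of the climb against the geometry's own level, taken in the same order of levels. For this saddle point, going from B3LYP-D3(BJ)/def2-SVP to M06-2X/def2-TZVP//B3LYP-D3(BJ)/def2-SVP, in electronic energy in the gas phase, raises the barrier, counted from the minimum at the reactant end of the path, by 6.9 kcal/mol. Likewise, going from B3LYP-D3(BJ)/def2-SVP to ωB97M-V/def2-TZVP//B3LYP-D3(BJ)/def2-SVP, in electronic energy in the gas phase, raises the barrier, counted from the minimum at the reactant end of the path, by 3.7 kcal/mol.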